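Start with the groups on the drawing: `Cl[C:1]1=[CH:3]C[CH:2]=[CH:7]1.C/[N:9]=[CH:8]/c1cc(F)cc(F)c1>>C[N:9]1[C@@H:3]2C[C@@H:2]([CH:7]=[C:1]2Cl)[C@@H:8]1c1cc(F)cc(F)c1`. The five-membered ring carries a chlorine on C1, and C1 is bonded to C3, one end of the diene. The other end is C2, and a methylene group links C2 to C3. In the imine, a methyl group sits on N9 and a difluorophenyl ring sits on C8. The step drawn here, read from left to right, is a hetero-Diels-Alder reaction of a diene with a heterodienophile.

C2-C8 forms and C3-N9 forms. C8-N9 drops to a single bond, C1-C3 drops to a single bond, C2-C7 drops to a single bond, and C7-C1 rises to a double bond. On this exo path, the reacting atoms form a ring of six atoms at the transition state.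

The forecaster reasoned that a neutral imine with only a methyl on nitrogen would be a poor partner for this diene. The difluorophenyl ring should help a little by lowering the vacant orbital of the carbon-nitrogen double bond. The chlorine should perturb the diene only mildly. Two pi bonds should become two sigma bonds, and the forecaster expected the new bicyclic frame and the lost conjugation of the imine to cost part of that gain. The step should still run clearly downhill.

How high is the climb? Unless something else is named, barriers are counted from the separated molecules and given in electronic energy, in the gas phase, at ωB97M-V/def2-TZVP//B3LYP-D3(BJ)/def2-SVP. The calculation gives a 22.3 kcal/mol barrier above the separated molecules, in electronic energy at ωB97M-V/def2-TZVP//B3LYP-D3(BJ)/def2-SVP in the gas phase. The blind forecast of 27.0 kcal/mol for the barrier in electronic energy above the separated molecules at ωB97M-V/def2-TZVP//B3LYP-D3(BJ)/def2-SVP in the gas phase turned out 4.7 kcal/mol too high.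

Now the kind of energy changes. With zero-point energy, the climb comes out as a 24.2 kcal/mol barrier above the separated molecules, in electronic energy with zero-point energy at ωB97M-V/def2-TZVP//B3LYP-D3(BJ)/def2-SVP in the gas phase. Enthalpy brings a 23.5 kcal/mol barrier above the separated molecules, in enthalpy at ωB97M-V/def2-TZVP//B3LYP-D3(BJ)/def2-SVP in the gas phase. Harmonic free energy brings a 38.2 kcal/mol barrier above the separated molecules, in free energy (harmonic, 1 atm) at ωB97M-V/def2-TZVP//B3LYP-D3(BJ)/def2-SVP in the gas phase. The change of standard state gives a 36.3 kcal/mol barrier above the separated molecules, in free energy (harmonic, 1 M) at ωB97M-V/def2-TZVP//B3LYP-D3(BJ)/def2-SVP in the gas phase.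

The treatment of low modes after Grimme places each vibration's entropy between that of a harmonic oscillator and that of a free rotor, the softer the vibration the closer to the rotor, while zero-point energy and enthalpy stay harmonic. This treatment yields a 39.0 kcal/mol barrier above the separated molecules, in free energy (low modes after Grimme, 1 atm) at ωB97M-V/def2-TZVP//B3LYP-D3(BJ)/def2-SVP in the gas phase. With the other standard state, the figure is a 37.1 kcal/mol barrier above the separated molecules, in free energy (low modes after Grimme, 1 M) at ωB97M-V/def2-TZVP//B3LYP-D3(BJ)/def2-SVP in the gas phase.

The level of theory can change too. With the saddle point and the minima on both sides kept as optimised at B3LYP-D3(BJ)/def2-SVP, the barrier in electronic energy above the separated molecules in the gas phase comes to 16.7 kcal/mol at B3LYP-D3(BJ)/def2-SVP, 29.2 kcal/mol at B3LYP/6-31G(d), 18.4 kcal/mol at M06-2X/6-31G(d), 17.8 kcal/mol at PBE0-D3(BJ)/def2-TZVP and 22.3 kcal/mol at ωB97M-V/def2-TZVP. Taken one at a time, set against B3LYP-D3(BJ)/def2-SVP, B3LYP/6-31G(d)//B3LYP-D3(BJ)/def2-SVP raises the barrier, counted from the separated molecules, by 12.5 kcal/mol; both barriers are in electronic energy in the gas phase. Then, set against B3LYP-D3(BJ)/def2-SVP, M06-2X/6-31G(d)//B3LYP-D3(BJ)/def2-SVP raises the barrier, counted from the separated molecules, by 1.7 kcal/mol; both barriers are in electronic energy in the gas phase. Then, set against B3LYP-D3(BJ)/def2-SVP, PBE0-D3(BJ)/def2-TZVP//B3LYP-D3(BJ)/def2-SVP raises the barrier, counted from the separated molecules, by 1.1 kcal/mol; both barriers are in electronic energy in the gas phase.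

That leaves where the step leads. The calculation finds a reaction energy that comes to -12.5 kcal/mol between the minima at the two ends of the path, in electronic energy at ωB97M-V/def2-TZVP//B3LYP-D3(BJ)/def2-SVP in the gas phase. The geometry's own level shows a reaction energy that comes to -8.8 kcal/mol between the minima at the two ends of the path, in electronic energy at B3LYP-D3(BJ)/def2-SVP in the gas phase. The two sides, taken apart, show a reaction energy that comes to -18.8 kcal/mol between the separate, relaxed molecules of the two sides, in electronic energy at ωB97M-V/def2-TZVP//B3LYP-D3(BJ)/def2-SVP in the gas phase. The blind forecast of -15.0 kcal/mol for the reaction energy in electronic energy between the separate, relaxed molecules of the two sides at ωB97M-V/def2-TZVP//B3LYP-D3(BJ)/def2-SVP in the gas phase turned out 3.8 kcal/mol too high.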